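`c1cncc([CH2:3][C:4](=[O:6])[N-:8][Br:1])c1`

A: On N8 sit a bromine, Br1, and the formal negative charge. Next to N8 stands the carbonyl carbon C4 with its oxygen O6, and C4 carries the methylene carbon C3, which is joined to a pyridine ring. The step as drawn is `c1cncc([CH2:3][C:4](=[O:6])[N-:8][Br:1])c1>>c1cncc([CH2:3][N:8]=[C:4]=[O:6])c1.[Br-:1]`.

B: Which bonds change in it?

A: C3-N8 forms, C3-C4 breaks and N8-Br1 breaks. C4-N8 rises to a double bond. The step drawn here, read from left to right, is a Hofmann rearrangement of an N-haloamide anion to an isocyanate and a halide ion.

B: What would one expect from the structures alone?

A: The forecaster pictured a single event, with the nitrogen lone pair pushing out the bromide as C3 slid across to nitrogen. It reasoned that a primary carbon such as C3 would migrate less readily than a branched or aryl group. It thought the electron-poor pyridine ring would give no help through the methylene.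

B: And the leaving group?

A: Bromide should leave well, and the forecaster assumed that the medium would stabilise the developing charge on it. The forecaster reasoned that the anion would already hold its charge on nitrogen, so the transition state should only redistribute it.

B: And the energy of the whole step?

A: The forecaster expected the step to run downhill. It reasoned that a weak nitrogen-bromine bond and a carbon-carbon single bond would be traded for a new carbon-nitrogen single bond and a strongly bonded isocyanate unit. It thought the charge would end on a large halide that the medium would solvate well.

B: How high does the barrier come out?

A: Energies are given in electronic energy at ωB97M-V/def2-TZVP//B3LYP-D3(BJ)/ma-def2-SVP (with p functions on hydrogen) in a conductor-like polarizable continuum model of water, unless something else is named, and a barrier is counted from the reactant at its lowest located minimum; the geometries were optimised in that medium too. The calculation gives a 19.7 kcal/mol barrier in electronic energy above the reactant at its lowest located minimum at ωB97M-V/def2-TZVP//B3LYP-D3(BJ)/ma-def2-SVP (with p functions on hydrogen) in a conductor-like polarizable continuum model of water. The blind forecast of 18.0 kcal/mol for the barrier in electronic energy above the reactant at its lowest located minimum at ωB97M-V/def2-TZVP//B3LYP-D3(BJ)/ma-def2-SVP (with p functions on hydrogen) in a conductor-like polarizable continuum model of water lies 1.7 kcal/mol under the calculated value and counts as a hit.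

B: What do other levels give on those same geometries?

A: The barrier in electronic energy above the reactant at its lowest located minimum in a conductor-like polarizable continuum model of water, always with the saddle point and the minima on both sides as optimised at B3LYP-D3(BJ)/ma-def2-SVP (with p functions on hydrogen), comes to 15.6 kcal/mol at B3LYP-D3(BJ)/ma-def2-SVP (with p functions on hydrogen), 13.9 kcal/mol at B3LYP-D3(BJ)/def2-TZVP, 19.0 kcal/mol at M06-2X/def2-TZVP, 19.3 kcal/mol at ωB97X-D/def2-TZVP and 19.7 kcal/mol at ωB97M-V/def2-TZVP.

B: And what does the surrounding medium do to the barrier?

A: Three continua were tried. Going from the gas phase to a conductor-like polarizable continuum model of dichloromethane at B3LYP-D3(BJ)/ma-def2-SVP (with p functions on hydrogen), both on the geometries optimised in a conductor-like polarizable continuum model of water, in electronic energy, lowers the barrier, counted from the reactant at its lowest located minimum, by 2.5 kcal/mol.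

B: A second continuum?

A: Going from the gas phase to a conductor-like polarizable continuum model of acetonitrile at B3LYP-D3(BJ)/ma-def2-SVP (with p functions on hydrogen), both on the geometries optimised in a conductor-like polarizable continuum model of water, in electronic energy, lowers the barrier, counted from the reactant at its lowest located minimum, by 3.0 kcal/mol.

B: And the medium of the geometries?

A: Going from the gas phase to a conductor-like polarizable continuum model of water at B3LYP-D3(BJ)/ma-def2-SVP (with p functions on hydrogen), both on the geometries optimised in a conductor-like polarizable continuum model of water, in electronic energy, lowers the barrier, counted from the reactant at its lowest located minimum, by 3.2 kcal/mol.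

B: Where does the step lead?

A: The calculation finds a -37.5 kcal/mol reaction energy in electronic energy between the minima at the two ends of the path at ωB97M-V/def2-TZVP//B3LYP-D3(BJ)/ma-def2-SVP (with p functions on hydrogen) in a conductor-like polarizable continuum model of water. The same path shows a -39.8 kcal/mol reaction energy in electronic energy between the minima at the two ends of the path at B3LYP-D3(BJ)/ma-def2-SVP (with p functions on hydrogen) in a conductor-like polarizable continuum model of water. The separated species give a -34.6 kcal/mol reaction energy in electronic energy between the separate, relaxed molecules of the two sides at ωB97M-V/def2-TZVP//B3LYP-D3(BJ)/ma-def2-SVP (with p functions on hydrogen) in a conductor-like polarizable continuum model of water. The blind forecast of -36.0 kcal/mol for the reaction energy in electronic energy between the separate, relaxed molecules of the two sides at ωB97M-V/def2-TZVP//B3LYP-D3(BJ)/ma-def2-SVP (with p functions on hydrogen) in a conductor-like polarizable continuum model of water lies 1.4 kcal/mol under the calculated value and counts as a hit.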